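Reacting atoms and what sits on them, straight from the drawing: `C[Se@@:5](=[O:7])[C:3](C)(C)[CH2:9]C#N>>C[Se:5][OH:7].C[C:3](C)=[CH:9]C#N`. The step drawn here, read from left to right, is a selenoxide syn elimination. In the reactant `C[Se@@:5](=[O:7])[C:3](C)(C)[CH2:9]C#N`, selenium Se5 bears a methyl group, the doubly bonded oxygen O7 and the carbon C3. C3 has no hydrogen: it carries two methyl groups, Se5 and its neighbour C9. C9 is a methylene carbon with the cyano group and two hydrogens, one of them H9. The H9-C9 bond breaks and the new H9-O7 bond forms. The C3-Se5 bond breaks as well, and C9-C3 rises to a double bond. Two molecules come out. In `C[Se:5][OH:7]`, Se5 now bears a single bond to O7, and O7 bears the former H9. In `C[C:3](C)=[CH:9]C#N`, C3 bears its two methyl groups and the new double bond to C9, and C9 bears the cyano group and one hydrogen.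

The geometries come from B3LYP-D3(BJ)/def2-SVP; the barriers, electronic energies in the gas phase, count from the reactant at its lowest located minimum. This step's barrier is 11.9 kcal/mol at B3LYP-D3(BJ)/def2-SVP and 14.6 kcal/mol at B3LYP-D3(BJ)/def2-TZVP: it moves by +2.7 kcal/mol. Over 151 steps of the class, computed alike, that change has a median of +2.6 kcal/mol; its middle eight tenths run from +1.6 kcal/mol to +3.2 kcal/mol: this step lies inside that span. The barrier at B3LYP-D3(BJ)/def2-TZVP of a next step computed alike is estimated by its barrier at B3LYP-D3(BJ)/def2-SVP with the class's median added, give or take 1.0 kcal/mol: eight of ten or more of the counted steps lay inside. With nothing added this step's barriers at B3LYP-D3(BJ)/def2-SVP and at B3LYP-D3(BJ)/def2-TZVP lie 2.7 kcal/mol apart; the median puts the sum at 14.5 kcal/mol, a distance of 0.1 kcal/mol: within the allowance. This step is itself among the 151 steps counted.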